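Groups at the reacting atoms come first, read off `C[C:6](C)=[C:8]=O.C[Si](C)(C)[C:3]#[CH:2]>>C[Si](C)(C)[C:3]1=[CH:2][C:8](=O)[C:6]1(C)C`. C6 carries two methyl groups and is double-bonded to C8. C8 carries no group of its own: besides C6, its one partner is the oxygen, through a second double bond. On the other molecule, C3 carries the trimethylsilyl group, attached through silicon, and C2 carries one hydrogen. C2 and C3 are joined by a triple bond. The step drawn here, read from left to right, is a [2+2] cycloaddition of a ketene with an alkyne to a cyclobutenone.

The ketene `C[C:6](C)=[C:8]=O` brings the C6-C8 double bond, and the alkyne `[CH:2]#[C:3][Si](C)(C)C` brings the C2-C3 triple bond. Note the pairing of the ends, the thing to get right when redrawing this. C6-C3 forms, joining the carbon with the two methyl groups to the carbon with the silyl group. C8-C2 forms, joining the carbon with the oxygen to the carbon with the hydrogen. Those are the two new bonds between the molecules. C6-C8 drops to a single bond. C2-C3 drops to a double bond. The carbon-oxygen double bond at C8 is drawn on both sides of the arrow, and the methyl groups and the silyl group stay attached as they were. Nothing is marked as breaking outright.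

New in the product `C[C:6]1(C)[C:8](=O)[CH:2]=[C:3]1[Si](C)(C)C` is a ring of four members, all carbon. In it, C6 bears two methyl groups and has single bonds to C3 and C8. C8 is now a ketone carbon, bonded to C2 and C6. C3 bears the silyl group, and C2 bears the hydrogen, with the double bond of the ring between them.

The geometries come from B3LYP-D3(BJ)/def2-SVP; the barriers, electronic energies in the gas phase, count from the separated molecules. This step's barrier reads 24.2 kcal/mol at M06-2X/def2-TZVP and 23.9 kcal/mol at ωB97M-V/def2-TZVP, a move by -0.3 kcal/mol. That move has a median of -0.8 kcal/mol in its class (33 steps computed alike) and runs from -1.4 kcal/mol to +0.3 kcal/mol in eight of ten: this step lies inside that span. Add the class's median to a barrier at M06-2X/def2-TZVP: in eight of ten or more of these steps the sum lay within 1.1 kcal/mol of the barrier at ωB97M-V/def2-TZVP; on a next step of the class allow for as much. For this step the sum is 23.4 kcal/mol and the barrier at ωB97M-V/def2-TZVP 23.9 kcal/mol: 0.5 kcal/mol apart, within the allowance; without the median added the miss is 0.3 kcal/mol; this step is itself among the 33 steps counted.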